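The bonds to be made in `[CH2:3]=[N+:2]=[N-:1].COC[C:5]#[N:8]>>COC[C:5]1=[N:8][N:1]=[N:2][CH2:3]1` are C3-C5 and N1-N8, and no atom pair on the left loses its connection. The step drawn here, read from left to right, is a 1,3-dipolar cycloaddition of a diazo compound to a cyano group. On the left stands diazomethane, `[CH2:3]=[N+:2]=[N-:1]`: a chain of three atoms in which C3 carries two hydrogens and a double bond to N2, N2 bears the formal positive charge, and the terminal N1 bears the formal negative charge. Its partner is methoxyacetonitrile, `COC[C:5]#[N:8]`, whose C5 is triply bonded to N8 and carries a methylene group with a methoxy group on it. N8 has no other substituent. The product `COC[C:5]1=[N:8][N:1]=[N:2][CH2:3]1` is a neutral five-membered ring of two carbons and three nitrogens. In the same step C3-N2 drops to a single bond and C5-N8 drops to a double bond. C3, now bonded to C5 and N2, is the methylene carbon of the ring. By reaction energy is meant the difference between the separate, relaxed molecules of the two sides; the geometries come from B3LYP-D3(BJ)/def2-SVP and stay the same at both levels; the energies are electronic, in the gas phase. From M06-2X/def2-TZVP to ωB97M-V/def2-TZVP this step's reaction energy goes from -12.8 kcal/mol to -17.0 kcal/mol; that is a shift of -4.2 kcal/mol. Over 64 counted steps of this class, the same change of level shifts the reaction energy by -4.5 kcal/mol in the median, by -5.3 kcal/mol to -3.9 kcal/mol in eight of ten; this step is among those counted and lies inside that span. As to a further step of the class, the class's rule gives that step's reaction energy at ωB97M-V/def2-TZVP as the one at M06-2X/def2-TZVP less 4.5 kcal/mol; 0.8 kcal/mol is the margin (how far that span reaches from its median); the margin is on the shift between the two levels alone, not on how accurate either level is. For this step the rule yields -12.8 kcal/mol less 4.5 kcal/mol, that is -17.3 kcal/mol; the value computed at ωB97M-V/def2-TZVP is -17.0 kcal/mol, 0.3 kcal/mol away, inside the margin; the rule aside, 4.2 kcal/mol separates the value at M06-2X/def2-TZVP from the value at ωB97M-V/def2-TZVP.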